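`COC(=O)[CH:2]=[N+:8]=[N-:7].C[C:1]#[C:4]C(F)F`

The ring in which the bonds change has five atoms, C2, N8, N7, C4 and C1, and the reaction as drawn is `COC(=O)[CH:2]=[N+:8]=[N-:7].C[C:1]#[C:4]C(F)F>>COC(=O)[C@@H:2]1[N:8]=[N:7][C:4](C(F)F)=[C:1]1C`. The step drawn here, read from left to right, is a 1,3-dipolar cycloaddition of a diazo compound to an alkyne. On the left stand two separate molecules. C2 carries a hydrogen and the methyl ester group, and it is joined to the nitrogen pair N8 and N7. The alkyne has a methyl group on C1 and a difluoromethyl group on C4. On the right these five atoms are one ring. Two bonds form: C2-C1 and N7-C4. C2-N8 drops to a single bond, and C1-C4, drawn triple on the left, is drawn double on the right. C2 keeps its hydrogen and its ester group and becomes a ring carbon and a stereocentre.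

A synthetic chemist wants one number for that climb, yet one saddle point can be quoted in several ways. How high is it? How far does the figure move from one kind of energy to the next? And where does the step end up?

To keep the accounts straight, what follows is electronic energy at ωB97M-V/def2-TZVP on geometries from B3LYP-D3(BJ)/def2-SVP in the gas phase wherever nothing else is named, with each barrier counted from the complex of the two partners. The climb to the saddle point comes out as a barrier of 24.8 kcal/mol in electronic energy above the complex of the two partners at ωB97M-V/def2-TZVP//B3LYP-D3(BJ)/def2-SVP in the gas phase.

The next rung of the ladder is a barrier of 24.9 kcal/mol in electronic energy with zero-point energy above the complex of the two partners at ωB97M-V/def2-TZVP//B3LYP-D3(BJ)/def2-SVP in the gas phase. Going from electronic energy to electronic energy with zero-point energy at B3LYP-D3(BJ)/def2-SVP in the gas phase moves the barrier, counted from the complex of the two partners, by 0.1 kcal/mol, which counts as about the same.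

Then comes a barrier of 23.9 kcal/mol in enthalpy above the complex of the two partners at ωB97M-V/def2-TZVP//B3LYP-D3(BJ)/def2-SVP in the gas phase. Going from electronic energy to enthalpy at B3LYP-D3(BJ)/def2-SVP in the gas phase moves the barrier, counted from the complex of the two partners, by 0.9 kcal/mol, which counts as about the same.

The free energy enters as a barrier of 26.8 kcal/mol in free energy (harmonic, 1 atm) above the complex of the two partners at ωB97M-V/def2-TZVP//B3LYP-D3(BJ)/def2-SVP in the gas phase. Going from electronic energy to free energy (harmonic, 1 atm) at B3LYP-D3(BJ)/def2-SVP in the gas phase raises the barrier, counted from the complex of the two partners, by 2.0 kcal/mol.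

A second treatment of the soft vibrations gives a barrier of 26.1 kcal/mol in free energy (low modes after Grimme, 1 atm) above the complex of the two partners at ωB97M-V/def2-TZVP//B3LYP-D3(BJ)/def2-SVP in the gas phase. Going from electronic energy to free energy (low modes after Grimme, 1 atm) at B3LYP-D3(BJ)/def2-SVP in the gas phase raises the barrier, counted from the complex of the two partners, by 1.3 kcal/mol.

One choice remains on this ladder. The standard state of a dissolved species is the agreed reference concentration at which its free energy is quoted. On that footing the calculation has a barrier of 26.8 kcal/mol in free energy (harmonic, 1 M) above the complex of the two partners at ωB97M-V/def2-TZVP//B3LYP-D3(BJ)/def2-SVP in the gas phase. The soft-vibration treatment on the same footing gives a barrier of 26.1 kcal/mol in free energy (low modes after Grimme, 1 M) above the complex of the two partners at ωB97M-V/def2-TZVP//B3LYP-D3(BJ)/def2-SVP in the gas phase.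

That leaves the far end of the path, the finished ring.

The step shows a reaction energy in electronic energy between the minima at the two ends of the path at B3LYP-D3(BJ)/def2-SVP in the gas phase that comes to -37.3 kcal/mol.

The path has a reaction energy in electronic energy between the minima at the two ends of the path at ωB97M-V/def2-TZVP//B3LYP-D3(BJ)/def2-SVP in the gas phase that comes to -42.8 kcal/mol.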